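Which bond gives way in this ring, and what does it cost?

Start with the drawing: `N#C[C:2]1(C#N)[CH2:9][N:6]1c1ccc(-c2ccccc2Cl)cc1>>N#C[C-:2](C#N)[N+:6](c1ccc(-c2ccccc2Cl)cc1)=[CH2:9]`. On the left stands a three-membered ring of C2, C9 and N6. C2 carries two cyano groups, C9 is a methylene carbon with its two hydrogens, and N6 carries a phenyl ring that in turn bears a chlorophenyl ring. On the right the ring is gone. C2 and C9 are no longer bonded, C2 has a formal negative charge and still holds both cyano groups, and N6 has a formal positive charge.

As drawn, from left to right, this step is a ring opening of an aziridine to an azomethine ylide.

Now count the changes. C2-C9 breaks, and no bond forms between atoms that were apart. N6-C9 rises to a double bond. That leaves several open questions. How long is C2-C9 at the saddle point, and how much of it is left there? What has become of N6-C9 by then? Which end of the breaking bond collects electrons? And how high is the climb?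

The bond orders are of Wiberg's kind, in the IAO basis and the charges are IAO charges, at B3LYP-D3(BJ)/def2-SVP.

Take the breaking bond. The path starts from C2-C9 measuring 1.52 Å at the reactant end of the path and passes through C2-C9 measuring 2.00 Å at the transition state. How much of that bond remains at the top? The saddle point has C2-C9 with a bond order of 0.51, and C2-C9 stands at 58% of its change in bond order.

And the neighbouring bond, the one that gains double-bond character? The same structure shows N6-C9 with a bond order of 1.23.

Next, the electrons. Look at the two ends of the breaking bond in turn. The first end, bearing the cyano groups, goes from a charge of 0.05 e on C2 at the reactant end of the path to a charge of -0.04 e on C2 at the transition state. The methylene end goes from a charge of -0.12 e on C9 at the reactant end of the path to a charge of -0.10 e on C9 at the transition state.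

Where does this structure lie between the two sides of the drawing? The saddle point is central, and the path runs in one stage.

Now we can turn to energies. Energies are given in electronic energy at ωB97M-V/def2-TZVP//B3LYP-D3(BJ)/def2-SVP in the gas phase, unless something else is named, and a barrier is counted from the reactant at its lowest located minimum. How high is the climb from the closed ring? The calculation gives a 32.5 kcal/mol barrier in electronic energy above the reactant at its lowest located minimum at ωB97M-V/def2-TZVP//B3LYP-D3(BJ)/def2-SVP in the gas phase. And where does the step end? It ends with a reaction energy in electronic energy between the separate, relaxed molecules of the two sides at ωB97M-V/def2-TZVP//B3LYP-D3(BJ)/def2-SVP in the gas phase that comes to 6.9 kcal/mol.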